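The forecaster's opening thought on seeing `CC(C)(C)[CH2:3]\[CH:4]=[CH:5]/[CH:7]=[CH:6]\C=C\Cl>>CC(C)(C)/[CH:3]=[CH:4]/[CH:5]=[CH:7]\[CH2:6]/C=C/Cl` concerned the hydrogen H3 on the saturated carbon C3 and the run of double bonds beyond it. As drawn, from left to right, this step is a [1,5]-sigmatropic hydrogen shift. C3 also carries the tert-butyl group, and the chain runs from it through C4, C5, C7 and C6 to the chlorovinyl end. As drawn, the H3-C3 bond breaks and the H3-C6 bond forms in the same step. C3-C4 and C5-C7 rise to double bonds, while C4-C5 and C7-C6 drop to single bonds. In the reactant all three double bonds stand in one unbroken run, the chlorovinyl one included. In the product C6 is saturated, and the chlorovinyl double bond stands apart from the new diene at the tert-butyl end.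

The forecaster pictured H3 bridging C3 and C6 at the transition state, with both partial bonds stretched. The forecaster reasoned that losing the conjugation of the chlorovinyl unit would cost energy, and it judged that the tert-butyl group on the new double bond would compensate only in part. It concluded that the step should be mildly endothermic. The forecaster inferred that such a step should put the transition state on the product side. It expected the breaking H3-C3 bond to be somewhat longer than the forming H3-C6 bond, and it judged the transition state to be late. For the barrier, the forecaster started from the unsubstituted shift in an open-chain diene, where the migrating hydrogen was thought to be held out of plane while the carbon framework twists. Conjugating substituents at the termini should lower that barrier slightly by delocalising partial radical character, while the conjugation lost on the product side should push it back up. The forecaster judged that these two effects would largely offset each other.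

The calculation locates a transition state with a single imaginary frequency of 1530i cm-1. The path has a single stage, and along the path H3-C3 and H3-C6 change together. The bond that breaks starts from H3-C3 at 1.10 Å at the reactant end of the path. The optimised structure of the transition state has H3-C3 at 1.44 Å at the transition state; the forecast of 1.45 Å for H3-C3 came out 0.01 Å too long, which counts as a hit. The bond that forms ends at H3-C6 at 1.11 Å at the product end of the path. For this bond the same transition state has H3-C6 at 1.47 Å at the transition state. The forecast of 1.40 Å for H3-C6 came out 0.07 Å too short, which counts as a hit.

The energies come next. What follows is electronic energy at ωB97M-V/def2-TZVP on geometries from B3LYP-D3(BJ)/def2-SVP in the gas phase wherever nothing else is named, with each barrier counted from the reactant at its lowest located minimum. Between the two ends of the step the calculation has a reaction energy of 3.4 kcal/mol in electronic energy between the separate, relaxed molecules of the two sides at ωB97M-V/def2-TZVP//B3LYP-D3(BJ)/def2-SVP in the gas phase. On the geometries optimised at B3LYP-D3(BJ)/def2-SVP, the saddle point's and those of the minima on both sides, the barrier in electronic energy above the reactant at its lowest located minimum in the gas phase comes to 40.4 kcal/mol at B3LYP-D3(BJ)/def2-SVP, 44.3 kcal/mol at B3LYP/6-31G(d), 41.2 kcal/mol at B3LYP-D3(BJ)/6-31G(d), 42.6 kcal/mol at M06-2X/6-31G(d) and 42.2 kcal/mol at ωB97M-V/def2-TZVP. The blind forecast of 36.0 kcal/mol for the barrier in electronic energy above the reactant at its lowest located minimum at ωB97M-V/def2-TZVP//B3LYP-D3(BJ)/def2-SVP in the gas phase came out 6.2 kcal/mol too low. The continuum media enter here as a separate question. Going from the gas phase to the SMD (solvation model based on density) continuum model of acetonitrile at B3LYP-D3(BJ)/def2-SVP, in electronic energy, moves the barrier, counted from the reactant at its lowest located minimum, by 0.7 kcal/mol, which counts as about the same. Going from the gas phase to the SMD (solvation model based on density) continuum model of toluene at B3LYP-D3(BJ)/def2-SVP, in electronic energy, moves the barrier, counted from the reactant at its lowest located minimum, by 0.3 kcal/mol, which counts as about the same.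

What remains is the electronic structure of the transition state. Charges are IAO charges and bond orders are Wiberg bond orders in the IAO basis, at B3LYP-D3(BJ)/def2-SVP. The migrating hydrogen is bound to its two carbons with a bond order of 0.46 for H3-C3 at the transition state and a bond order of 0.43 for H3-C6. Along the carbon chain the transition state has a bond order of 1.40 for C3-C4 and a bond order of 1.53 for C5-C7. The neighbouring links of the chain carry a bond order of 1.39 for C4-C5 and a bond order of 1.29 for C7-C6. On the migrating atom itself the calculation has a charge of 0.13 e on H3 at the reactant end of the path, then a charge of 0.13 e on H3 at the transition state. The carbon that gives up the hydrogen has a charge of -0.24 e on C3 at the reactant end of the path, then a charge of -0.18 e on C3 at the transition state. The carbon that takes it up has a charge of -0.15 e on C6 at the reactant end of the path, then a charge of -0.20 e on C6 at the transition state. H3-C3 stands at 52% of its change in bond order, and H3-C6 stands at 47% of its change in bond order. The two forming and breaking bonds have made 49% of their change in bond order on average. As to the position of the transition state along the path, the blind forecast that the transition state would be late does not hold: this is a central transition state.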